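`COC(=O)[N-:6]/[N+:5](C)=[N:1]/C.c1coc([C:7]#[CH:9])c1>>COC(=O)[N:6]1[N:5](C)[N:1](C)[CH:9]=[C:7]1c1ccco1`

`COC(=O)[N-:6]/[N+:5](C)=[N:1]/C.COC[C:7]#[CH:9]>>COC[C:7]1=[CH:9][N:1](C)[N:5](C)[N:6]1C(=O)OC`

One class holds both reactions shown: taken from left to right as drawn, either one is a 1,3-dipolar cycloaddition of an azimine to an alkyne.

Same in both the 2-furyl member and the methoxymethyl member: the left-hand side pairs one azimine with a terminal alkyne. The azimine is a chain of three nitrogens with N5 in the middle. N6 carries the ester group and the formal negative charge, N5 carries a methyl group and the formal positive charge, and N1 carries a methyl group and is double-bonded to N5. The alkyne has its triple bond between C7 and C9, with hydrogen on C9.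

The right-hand side of each reaction is one molecule, a five-membered ring of N6, N5, N1, C9 and C7. Two bonds are new there: N1-C9 and N6-C7. No bond is gone. N1-N5 drops to a single bond, C9-C7 is triple on the left and double on the right, and the formal charges are gone.

The one group that changes is the one on C7. In the 2-furyl member it is a furan ring, bonded to C7 through the ring carbon next to the ring oxygen. In the methoxymethyl member it is a methylene carrying a methoxy group, bonded to C7 through the methylene carbon. In both members the group sits directly on an atom whose bonds change. On the left that atom is the inner alkyne carbon; on the right it is the ring carbon between N6 and C9.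

Lower means more negative or less positive, and a lower member is named only where the two differ by more than 1.0 kcal/mol; at neither level is a structure relaxed again: reactants and products stand as optimised at B3LYP-D3(BJ)/def2-SVP; the four reaction energies are electronic energies, computed for the gas phase; right-hand side less left-hand side, taken between the separate, relaxed molecules of the two sides: that is either member's reaction energy.

The 2-furyl member has a reaction energy of -57.9 kcal/mol at B3LYP/def2-SVP, the methoxymethyl member one of -59.1 kcal/mol; the difference comes to 1.2 kcal/mol, and the lower value belongs to the methoxymethyl member.

At B3LYP-D3(BJ)/def2-SVP the reaction energy of the 2-furyl member is -65.9 kcal/mol and that of the methoxymethyl member -66.3 kcal/mol; the two differ by 0.4 kcal/mol: too close to call.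

The difference, the methoxymethyl member's reaction energy less the 2-furyl member's, is itself a reaction energy: that of a formal exchange, the methoxymethyl member's reaction run forwards and the 2-furyl member's run backwards.

The shifts from B3LYP/def2-SVP to B3LYP-D3(BJ)/def2-SVP are -8.0 kcal/mol (the 2-furyl member) and -7.2 kcal/mol (the methoxymethyl member); the difference between the two changes by 0.8 kcal/mol, from -1.2 kcal/mol to -0.4 kcal/mol.

Within the class (570 counted pairs from 377 reactions), signs aside, the median is 8.0 kcal/mol for a reaction energy's shift and 0.4 kcal/mol for a difference's change, and 0.9 kcal/mol bounds the change in eight pairs out of ten; a lower member is named at B3LYP/def2-SVP in 460 pairs; at B3LYP-D3(BJ)/def2-SVP that member stays lower in 424, gives way in none, and the call is too close in 36; that count includes this pair.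

Given a further pair from this class, no correction is applied: the difference at B3LYP/def2-SVP is taken over at B3LYP-D3(BJ)/def2-SVP, and eight times out of ten that misses by 0.9 kcal/mol or less; in 424 of the 460 ranked pairs the lower member stays the same; for a single reaction energy the median shift is 8.0 kcal/mol, two times the difference's 0.4 kcal/mol or more; whether either level is right in itself, these counts do not say.

The rule, applied to this pair, misses by 0.8 kcal/mol, within the 0.9 kcal/mol allowed; the methoxymethyl member lies lower at B3LYP/def2-SVP, while at B3LYP-D3(BJ)/def2-SVP no lower member can be named.

How often such an estimate holds was counted on some computed cases of the class; for further cases it may hold less often.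

On the same geometries the more reliable ωB97M-V/def2-TZVP gives reaction energies of -63.9 kcal/mol for the 2-furyl member and -64.2 kcal/mol for the methoxymethyl member.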